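What sits on the reacting atoms in `c1ccc(Oc2cc[n:7][c:8]([N:6]=[N+:5]=[N-:4])c2)cc1>>c1ccc(Oc2cc[n:7]3[n:4][n:5][n:6][c:8]3c2)cc1`? C8 carries the azido group, bound through N6, and the chain runs from N6 through N5 to the terminal N4, which is bonded to N5 alone. N7, the only nitrogen of the pyridine ring, is bonded directly to C8 and bears no substituent. The other ring neighbour of C8 is an unsubstituted carbon, and the carbon beyond it bears the phenoxy group, para to N7. The phenoxy oxygen is therefore bonded to neither C8 nor N7, and neither of these atoms has it as a direct neighbour.

Which new ring do the drawn structures show? The product `c1ccc(Oc2cc[n:7]3[n:4][n:5][n:6][c:8]3c2)cc1` has a five-membered ring fused to a six-membered ring. Its atoms, in order around it, are N7, N4, N5, N6 and C8. N7 and C8 belong to both rings. In the product, N4 is bonded to N7 and N5, and N6 is bonded to N5 and C8, so the former azido chain now forms a bridge between the two atoms of the old ring.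

Which bonds change as drawn? N7-N4 forms, and it is the one new bond between atoms. C8-N6, drawn single in the reactant, gains double-bond character. In the reactant, N5 bears a formal positive charge and N4 a formal negative one, whereas the product as drawn bears no formal charges. No atom leaves, and the reactant and product are isomers, so the step is a ring closure within one molecule. The phenoxy group stays on its carbon.

How high is the saddle point between the open azide and the fused rings? Each number in a solvent rests on single points at the gas-phase geometries, in electronic energy at B3LYP-D3(BJ)/def2-SVP, and is set against the gas phase; the barrier is counted from the minimum at the reactant end of the path; up to 0.5 kcal/mol counts as about the same. The calculation finds a barrier of 20.4 kcal/mol in the gas phase.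

For acetonitrile, the conductor-like model lowers the barrier by 1.3 kcal/mol; SMD lowers it by 2.1 kcal/mol. For toluene, the conductor-like model lowers the barrier by 0.7 kcal/mol; SMD lowers it by 1.4 kcal/mol. Acetonitrile leaves the barrier 0.6 kcal/mol below where toluene leaves it, both in the conductor-like model.

What happens to the charge on the reacting atoms? The charges are IAO charges. The labelled atoms are the azido nitrogens N6, N5 and N4 and the ring atoms C8 and N7, and at them N7-N4 forms and C8-N6 gains double-bond character. At the transition state the labelled atoms bear 0.36 e less charge, signs aside, than at the reactant end of the path. Of every 100 steps computed alike whose labelled atoms bear over 0.10 e less charge, signs aside, at the transition state, acetonitrile in the conductor-like model lowers the barrier in 31, leaves it about the same in 35 and raises it in 34: this step is one of the 31 with the lower barrier; in SMD acetonitrile lowers this step's barrier.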